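`CC(C)(C)[N+:1](=[CH2:2])[O-:8].FC(F)(F)[C:3]#[CH:7]`

What does the barrier of this ring closure do when the methyl group on C3 of the alkyne is swapped for a trifluoromethyl group?

Let us begin with the drawings, before any energy. The two reactions are `CC(C)(C)[N+:1](=[CH2:2])[O-:8].FC(F)(F)[C:3]#[CH:7]>>CC(C)(C)[N:1]1[CH2:2][CH:7]=[C:3](C(F)(F)F)[O:8]1` and `CC(C)(C)[N+:1](=[CH2:2])[O-:8].C[C:3]#[CH:7]>>CC(C)(C)[N:1]1[CH2:2][CH:7]=[C:3](C)[O:8]1`. Both start from the same molecule, `[CH2:2]=[N+:1]([O-:8])C(C)(C)C`, in which a tert-butyl group sits on N1, and N1 is bonded to C2 and O8. Its partner is `[CH:7]#[C:3]C(F)(F)F` in one reaction and `[CH:7]#[C:3]C` in the other. In each partner, C3 and C7 are joined by the triple bond; C7 carries a hydrogen, and C3 carries the group we vary. Two new bonds form, C2-C7 and O8-C3, and they close a five-membered ring of N1, C2, C7, C3 and O8. So the change sits directly on an atom that gains a bond. Nothing else differs between the two reactions.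

What could one say from these drawings alone? From the structures one would expect the trifluoromethyl group to pull electrons out of the triple bond and to lower the alkyne's empty orbitals. The methyl group would push electrons in and raise them. The forecaster reasoned that the empty orbital would then meet the filled orbital of the other molecule more closely in the trifluoromethyl case. It also expected C3 to become electron-poor there, which should suit the attack of O8 at that carbon, but this is probably mistaken: a trifluoromethyl group usually makes the far carbon, C7, the electrophilic one. The forecaster concluded that the trifluoromethyl member would have the lower barrier, and it guessed a size for the gap.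

Barriers are counted from the separated molecules; unless something else is named they are given in electronic energy, in the gas phase, at ωB97M-V/def2-TZVP//B3LYP-D3(BJ)/def2-SVP. On the direction of the effect, the blind forecast that the trifluoromethyl member would have the lower barrier holds: the barrier in electronic energy above the separated molecules at ωB97M-V/def2-TZVP//B3LYP-D3(BJ)/def2-SVP in the gas phase for the methyl member, 13.3 kcal/mol, is higher than that for the trifluoromethyl member, 8.0 kcal/mol. The blind forecast of 4.0 kcal/mol for the gap by which the trifluoromethyl member would lie below the other, both barriers taken in electronic energy above the separated molecules at ωB97M-V/def2-TZVP//B3LYP-D3(BJ)/def2-SVP in the gas phase, came out 1.3 kcal/mol too small, which counts as a hit. Between the two members, the barrier in electronic energy above the separated molecules at ωB97M-V/def2-TZVP//B3LYP-D3(BJ)/def2-SVP in the gas phase of the trifluoromethyl member lies 5.3 kcal/mol below that of the methyl member. For comparison, the barrier in electronic energy above the separated molecules at B3LYP-D3(BJ)/def2-SVP in the gas phase for the methyl member, 8.5 kcal/mol, is higher than that for the trifluoromethyl member, 2.9 kcal/mol.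

Now look inside each transition state. By bond order is meant the Wiberg bond order in the IAO basis, by charge the IAO charge, at B3LYP-D3(BJ)/def2-SVP. The transition state is early in both members. The varied group stands on C3. The bond to ask about next is O8-C3, the one forming at that carbon. Here O8-C3 at the transition state of the trifluoromethyl member, 2.09 Å, is shorter than that bond at the transition state of the methyl member, 2.18 Å. The other new bond is C2-C7, at the neighbouring carbon C7. There, C2-C7 at the transition state of the methyl member, 2.14 Å, is shorter than that bond at the transition state of the trifluoromethyl member, 2.21 Å.

Now the charges, starting on the alkyne. On the carbon with the group, the charge on C3 at the transition state of the methyl member, 0.04 e, is more positive than that at the transition state of the trifluoromethyl member, -0.05 e. These charges go against the forecaster's expectation that the trifluoromethyl member would have an electron-poor C3. At its neighbour, the charge on C7 at the transition state of the trifluoromethyl member, -0.22 e, is more positive than that at the transition state of the methyl member, -0.28 e. On the carbon of the other molecule, the charge on C2 at the transition state of the methyl member, -0.18 e, and that at the transition state of the trifluoromethyl member, -0.19 e, are about the same.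

Where the step ends is worth a look too. With the ring closed, the reaction energy in electronic energy between the separate, relaxed molecules of the two sides at ωB97M-V/def2-TZVP//B3LYP-D3(BJ)/def2-SVP in the gas phase for the methyl member, -50.6 kcal/mol, is higher than that for the trifluoromethyl member, -54.6 kcal/mol.

One atom of the ring remains, the oxygen that bonds to C3. At that oxygen, the charge on O8 at the transition state of the trifluoromethyl member, -0.41 e, is more positive than that at the transition state of the methyl member, -0.46 e.

Does the charge on O8 at the transition state go along with the barrier?

In this pair the lower barrier in electronic energy above the separated molecules at ωB97M-V/def2-TZVP//B3LYP-D3(BJ)/def2-SVP in the gas phase goes with the less negative charge on O8 at the transition state.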